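`[Rh+2:2]<-1<-2<-3<-4([O:3]C(C)=[O:4])(<-[n:6]5c6ccc(cc6c([nH]c5-c5[cH:1]c6c(cc5)cccc6)=O)N5CCCC5)<-[cH]5[cH]1[cH]4[cH-]3[cH]25`

I start with what does not change. The five-membered carbon ring stays on Rh2, N6 of the quinazolinone stays on Rh2, and O3 stays there too. The pyrrolidine ring sits on the quinazolinone, away from the metal. Here is the step: `[Rh+2:2]<-1<-2<-3<-4([O:3]C(C)=[O:4])(<-[n:6]5c6ccc(cc6c([nH]c5-c5[cH:1]c6c(cc5)cccc6)=O)N5CCCC5)<-[cH]5[cH]1[cH]4[cH-]3[cH]25>>[Rh+2:2]<-1<-2<-3<-4<-5([c:1]6c7c(ccc6-c6[n:6]1c1ccc(N8CCCC8)cc1c([nH]6)=O)cccc7)(<-[O:3]=C([OH:4])C)<-[cH-]1[cH]5[cH]4[cH]2[cH]13`

What happens here is a metalation of an aromatic carbon by rhodium, with the proton passed to a bound carboxylate. In the drawing Rh2-C1 and H1-O4 form while C1-H1 breaks. The source of both geometries and energies is a neural network potential, OrbMol v2. I read the metal first. At the start Rh2 bears cyclopentadienyl and acetate. N6 is its third partner, and C1, a naphthyl carbon, carries H1. It is not drawn, but at the start C1 is in contact with Rh2. The complex is a singly charged cation, taken without a counterion. The start is the form with one carboxylate arm free, and the cost of reaching it from the chelate is not counted.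

The forecaster saw the kind of step, the drawing and a short note on the start, and no number. It took the unsubstituted ring to leave the cationic rhodium centre somewhat more electrophilic, and it reasoned that N6 held the naphthyl group near the metal, with O4 free to reach H1 through a compact six-membered arrangement, which pointed to a modest barrier from a pre-activated minimum. It then pushed the barrier upward, because the peri hydrogen beside C1 clashed with the metal fragment as the five-membered metallacycle flattened, and the fused benzo ring beside N6 pressed against the cyclopentadienyl ring. It gave the pyrrolidine little credit at C1, though it counted the fairly electron-rich naphthyl ring as help for electrophilic attack. For the end it weighed a strong bond from acetate to metal against a bond from metal to aryl carbon and a weakly held acetic acid, and it settled on a step nearly thermoneutral, slightly downhill at best. It pictured a fairly central saddle, with Rh2-C1 nearly formed and C1-H1 substantially stretched.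

Now the calculation. OrbMol v2 aims to copy ωB97M-V/def2-TZVPD, and a small network taught at this level on similar steps corrected its electronic energies. One caveat comes first. Zero-point energy is not part of the electronic energies, and a hydrogen moves in this step. Counting starts at the starting minimum, in gas-phase electronic energy. I find a climb of 4.7 kcal/mol to the saddle point. One starting conformer lies behind the barrier. For the barrier the forecast stood at 13.0 kcal/mol, 8.3 kcal/mol too high. The end lies 13.8 kcal/mol below the start. This step carries a return barrier of 18.5 kcal/mol. For end minus start the guess came to -1.5 kcal/mol, 12.3 kcal/mol too high.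

I check the forming bond next. Rh2-C1 stands at 2.20 Å at the top of the barrier, against 2.51 Å in the starting form and 2.04 Å in the final form. On Rh2-C1 in the transition structure the forecaster gave 2.19 Å, which is 0.01 Å too short. Then the breaking one. In the starting form C1-H1 is 1.09 Å, at the top of the barrier 1.29 Å. For C1-H1 in the transition structure the guess was 1.36 Å, 0.07 Å too long. Where does H1 land? H1-O4 passes from 1.37 Å at the top of the barrier to 0.98 Å in the final form. The angle C1-H1-O4 is 167° at the top of the barrier. What does O3 do? Rh2-O3 passes from 2.02 Å in the starting form to 2.06 Å at the top of the barrier and to 2.14 Å in the final form. Does N6 hold its place? Rh2-N6 goes from 2.09 Å through 2.09 Å at the top of the barrier to 2.08 Å. I end with the angles at the metal. At the top of the barrier the angle N6-Rh2-C1 is 77°, in the final form 79°. At the top of the barrier the angle O3-Rh2-C1 comes to 100°.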